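Trifluoroacetyl member: `FC(F)(F)[C:4]([CH:3]=[CH2:6])=[O:1].C1CO[CH:2]=[CH:7]C1>>FC(F)(F)[C:4]1=[CH:3][CH2:6][C@H:2]2OCCC[C@H:7]2[O:1]1`. Formyl member: `[CH2:6]=[CH:3][CH:4]=[O:1].C1CO[CH:2]=[CH:7]C1>>C1CO[C@H:2]2[CH2:6][CH:3]=[CH:4][O:1][C@H:7]2C1`. The two reactions shown share their class: either one, taken from left to right as drawn, is a hetero-Diels-Alder reaction of a heterodiene with an alkene.

The partner is the same in both: a six-membered ring holding one oxygen, with the double bond between C2 and C7 and with C2 joined to that ring oxygen. Beside it on the left-hand side stands an open chain of four atoms, O1, C4, C3, C6, with double bonds at C4-O1 and C6-C3. The right-hand side is a single molecule in each member: two six-membered rings sharing C2-C7. The new ring runs O1, C4, C3, C6, C2, C7. Two bonds form, C6-C2 and O1-C7. C4-O1, C6-C3 and C2-C7 each drop to a single bond, and C3-C4 rises to a double bond. Now the one group that changes. The trifluoroacetyl member has a trifluoromethyl group on C4, and the formyl member has a hydrogen there. On the left-hand side, this makes the group on C3 either trifluoroacetyl or formyl. On both sides the change sits directly on C4, an atom whose bonds change, and on the right-hand side C4 stays next to O1 and C3.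

A reaction energy is, for both members, the difference between the separate, relaxed molecules of the two sides, left-hand side subtracted from right-hand side; the structures of reactants and products were optimised once, at B3LYP-D3(BJ)/def2-SVP, and both levels use them; lower means further towards the negative; at 1.0 kcal/mol or less apart, two reaction energies are too close to call; what is compared throughout is the electronic reaction energy in the gas phase.

At M06-2X/def2-TZVP the reaction energy of the trifluoroacetyl member is -35.1 kcal/mol and that of the formyl member -30.8 kcal/mol; the two differ by 4.3 kcal/mol, with the trifluoroacetyl member the lower.

The trifluoroacetyl member has a reaction energy of -34.7 kcal/mol at ωB97M-V/def2-TZVP, the formyl member one of -30.4 kcal/mol; the two differ by 4.3 kcal/mol, with the trifluoroacetyl member the lower.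

Run the formyl member's reaction forwards and the trifluoroacetyl member's backwards, on paper: the energy of that exchange is the formyl member's reaction energy less the trifluoroacetyl member's.

As the level changes, the trifluoroacetyl member's reaction energy shifts by +0.4 kcal/mol, the formyl member's by +0.4 kcal/mol; the difference is +4.3 kcal/mol both times: unchanged to the tenth.

Within the class (112 counted pairs from 141 reactions), the median sizes are 0.5 kcal/mol for the shift of a reaction energy and 0.3 kcal/mol for the change of a difference; in eight pairs out of ten the change stays at 0.5 kcal/mol or less; a lower member can be named at M06-2X/def2-TZVP in 85 pairs: at ωB97M-V/def2-TZVP the same member is lower in 80, the other in none, and the call is too close in 5; this pair was itself counted.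

On a further pair from this class, estimate the difference at ωB97M-V/def2-TZVP by the one at M06-2X/def2-TZVP; eight times out of ten the two lie within 0.5 kcal/mol; of the 85 ranked pairs the ranking survives in 80; the 0.3 kcal/mol of a difference compares with 0.5 kcal/mol for a reaction energy on its own: larger, though not double; the 0.5 kcal/mol reflects how the differences scatter, not how accurate either level is.

The rule holds exactly here: the difference is the same to the tenth at both settings; the trifluoroacetyl member stays the lower member, at M06-2X/def2-TZVP and at ωB97M-V/def2-TZVP.

How often such an estimate holds was counted on some computed cases of the class; for further cases it may hold less often.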